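We start with what is drawn on the board: `CC(C)/[CH:8]=[S+:1]/[O-:2].CO[C:4](C)=[CH2:3]>>CO[C@:4]1(C)[O:2][S:1][C@@H:8](C(C)C)[CH2:3]1`. C8 carries an isopropyl group and one hydrogen and is double-bonded to S1. S1 carries O2, with a formal plus charge on sulfur and a formal minus charge on oxygen. On the alkene, C4 carries a methoxy group and a methyl group, and C3 is a methylene end.

The step drawn here, read from left to right, is a 1,3-dipolar cycloaddition of a sulfine (a thiocarbonyl oxide) to an alkene. This sulfine has two forms, and this step starts from the one with the larger group on carbon across from the oxygen; its barrier and reaction energy count from that form alone.

Reading across the arrow, we see two bonds form, C8-C3 and O2-C4. C8-S1 drops to a single bond, and C3-C4 drops to a single bond. The product holds a five-membered ring of O2, S1, C8, C3 and C4, with the methoxy and methyl groups still on C4.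

The saddle point and the minima on both sides were optimised at B3LYP-D3(BJ)/def2-SVP in the gas phase. At that saddle point the reacting atoms form a ring of five atoms, and the shape is endo. Every other level we bring in is a single point on those geometries. So we have open questions on the board. How high is the barrier at each level? How far apart do those numbers lie? And what does the reaction energy come to at each?

For the energies, unless something else is named, an energy here is an electronic energy at B3LYP-D3(BJ)/def2-SVP in the gas phase and a barrier is counted from the separated molecules. Starting where the geometry was found, the calculation gives a barrier of 6.0 kcal/mol in electronic energy above the separated molecules at B3LYP-D3(BJ)/def2-SVP in the gas phase. The next single point brings a barrier of 15.7 kcal/mol in electronic energy above the separated molecules at M06-2X/def2-TZVP//B3LYP-D3(BJ)/def2-SVP in the gas phase. The remaining level has a barrier of 11.0 kcal/mol in electronic energy above the separated molecules at ωB97X-D/def2-SVP//B3LYP-D3(BJ)/def2-SVP in the gas phase.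

Now we turn to the product side. We write down a reaction energy that comes to -48.3 kcal/mol in electronic energy between the separate, relaxed molecules of the two sides at B3LYP-D3(BJ)/def2-SVP in the gas phase. Beside it goes a reaction energy that comes to -40.2 kcal/mol in electronic energy between the separate, relaxed molecules of the two sides at M06-2X/def2-TZVP//B3LYP-D3(BJ)/def2-SVP in the gas phase. The last entry in this column is a reaction energy that comes to -53.7 kcal/mol in electronic energy between the separate, relaxed molecules of the two sides at ωB97X-D/def2-SVP//B3LYP-D3(BJ)/def2-SVP in the gas phase.

Back to the barrier, now setting each level against the geometry's own, in the same order. Taking the first pair, from B3LYP-D3(BJ)/def2-SVP to M06-2X/def2-TZVP//B3LYP-D3(BJ)/def2-SVP the barrier, counted from the separated molecules, rises by 9.7 kcal/mol; both barriers are in electronic energy in the gas phase. Lastly, from B3LYP-D3(BJ)/def2-SVP to ωB97X-D/def2-SVP//B3LYP-D3(BJ)/def2-SVP the barrier, counted from the separated molecules, rises by 5.0 kcal/mol; both barriers are in electronic energy in the gas phase. Endo and exo go by the alkene's methyl group here, and not by its ether group.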